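`C[SiH:1](C)[C@H:5]1[CH:6]=[CH:9][CH:7]=[C:4]1c1ccccc1F`

In the reactant a dimethylsilyl group sits on C5, and an ortho-fluorophenyl group sits on the adjacent ring carbon C4. The step as drawn is `C[SiH:1](C)[C@H:5]1[CH:6]=[CH:9][CH:7]=[C:4]1c1ccccc1F>>C[SiH:1](C)[C@@:4]1(c2ccccc2F)[CH:5]=[CH:6][CH:9]=[CH:7]1`. The step drawn here, read from left to right, is a [1,5]-sigmatropic shift of a silyl group around a cyclopentadiene ring.

The reactant is a cyclopentadiene whose five ring carbons run C5, C6, C9, C7, C4 and back to C5. C5 is its one saturated ring carbon: it carries the silyl group and one hydrogen, and its ring neighbours are C4 and C6. Si1 bears two methyl groups and one hydrogen, and all three remain on silicon through the step. The two ring double bonds of the reactant are C6-C9 and C4-C7, joined by the single bond C7-C9. C4 carries no hydrogen; its substituent is the aryl ring, and the fluorine stands on the aryl carbon ortho to the bond that links this ring to C4. C6, C7 and C9 each carry one hydrogen and no other group.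

In the step, Si1 moves from C5 to its ring neighbour C4. The new bond Si1-C4 forms and Si1-C5 breaks, and these two are the only bonds that form or break. The ring double bonds shift in the same step: C5-C6 rises to a double bond and C7-C9 rises to a double bond, while C4-C7 drops to a single bond and C9-C6 drops to a single bond. The hydrogen on C5 remains there, and the aryl group remains on C4. In the product C4 is the saturated ring carbon, bearing both the dimethylsilyl group and the ortho-fluorophenyl group, with C5 and C7 as its ring neighbours. The ring double bonds of the product are C5-C6 and C7-C9, joined by the single bond C9-C6, and C5, C6, C9 and C7 each carry one hydrogen. The ring keeps its five carbons on both sides of the arrow: the two substituents stand on adjacent ring carbons in the reactant and on one ring carbon in the product.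

Energies are electronic, at B3LYP-D3(BJ)/def2-SVP in the gas phase, counted from the minimum at the reactant end of the path; how far a bond has come means the share made of its change in Wiberg bond order between the path's two ends. The barrier comes to 16.7 kcal/mol, the reaction energy to +7.2 kcal/mol. The saddle point in numbers: Si1-C4 2.19 Å (bond order 0.42) and Si1-C5 2.27 Å (bond order 0.32). On the mean the two forming and breaking bonds have come 59% of their way at the saddle point; the 152 steps of its class computed alike show a median of 51%, eight of ten between 49% and 54%: this step lies over the upper end of that span. These steps split at their median reaction energy, +1.4 kcal/mol: the half with the lower reaction energies has its saddle points at a median of 50%, the other half at 52%: in this class the bonds have come less far at the saddle points of the steps with the lower reaction energies; this step is of the half with the higher reaction energies. Beside two other classes computed alike, from the most downhill on, each with its median reaction energy and the median of how far the bonds have come at its saddle points: 158 steps of the kind a 1,3-dipolar cycloaddition of an azimine to an alkyne: -51.5 kcal/mol, 30%; 43 steps of the kind a retro-Diels-Alder loss of an alkene from a bicyclooctadiene to an arene: -10.3 kcal/mol, 50%; this step's own class, 152 steps: +1.4 kcal/mol, 51%. On a next step of this step's class allow for 3 points to either side of the class's median: eight of ten or more of its steps lie within that; less far the lower that next step's reaction energy.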